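`Clc1ccc[c:3]([N+:7]#[C-:1])c1`

Which bond has to be made and which broken, among the labelled atoms C1, C3 and N7, in `Clc1ccc[c:3]([N+:7]#[C-:1])c1>>Clc1ccc[c:3]([C:1]#[N:7])c1`?

The step drawn here, read from left to right, is a rearrangement of an isocyanide to a nitrile.

The labels settle it. C3-C1 forms, a new bond between the ring carbon C3 and the carbon C1. C3-N7 breaks, and N7 is parted from the ring.

What is the molecule on the left? It is a benzene ring with a chlorine atom and an isocyano group, one ring carbon lying between their two points of attachment. C3 is bonded to N7, which carries a formal positive charge. N7 is triple-bonded to the terminal atom C1, which carries a formal negative charge.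

What is the molecule on the right? It is a chlorobenzonitrile. C3 is bonded to C1, C1 is triple-bonded to N7, and N7 is the terminal atom. Neither C1 nor N7 carries a formal charge.

The energies are electronic, in the gas phase; both levels are run on one set of geometries, from B3LYP-D3(BJ)/def2-SVP; a reaction energy is the difference between the reactant and the product, each at its lowest located minimum. At B3LYP-D3(BJ)/def2-SVP this step's reaction energy is -19.2 kcal/mol; at ωB97M-V/def2-TZVP it is -19.6 kcal/mol; the shift is -0.4 kcal/mol. For this class (192 counted steps), shifts run from -0.6 kcal/mol to -0.3 kcal/mol in eight cases of ten, with a median of -0.5 kcal/mol; among those counted, this step lies inside that span. As to a further step of the class, the reaction energy at ωB97M-V/def2-TZVP is estimated as the one at B3LYP-D3(BJ)/def2-SVP less 0.5 kcal/mol, give or take 0.2 kcal/mol (how far the span above reaches from its median); such a margin covers the move from one level to the other and says nothing of the error left at the second. Applied to this step, the rule turns -19.2 kcal/mol into -19.7 kcal/mol (less 0.5 kcal/mol); the value computed at ωB97M-V/def2-TZVP is -19.6 kcal/mol; the difference, 0.1 kcal/mol, is inside the margin.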